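How high is the barrier when `C/[N:7]=[N+:3](\C)[N-:2]C(C)=O` adds across the triple bond of `C[C:4]#[C:1]C`, and how does the quoted number depend on level of theory and medium?

Three nitrogens stand in a chain. N2 carries the acetyl group and a formal negative charge, N3 carries a methyl group and a formal positive charge, and N7 carries a methyl group. In the alkyne, C4 and C1 are joined by the triple bond, and each carries a methyl group. Two bonds form, N7-C4 and N2-C1, and the reacting atoms make a ring of five atoms at the transition state. The product `CC(=O)[N:2]1[C:1](C)=[C:4](C)[N:7](C)[N:3]1C` keeps this ring, with C4-C1 drawn as a double bond and N7-N3 dropping from a double to a single bond.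

From these structures the forecaster reasoned that both new bonds would form in one cyclic transition state. The forecaster argued that the acetyl group would stabilize the reactant and make N2 less nucleophilic, and it thought that this would raise the barrier. The methyl groups on N3 and N7 were expected to compensate in part. The forecaster judged the alkyne a mediocre partner, since no activating substituent would lower its empty pi orbital. It also reasoned that a high-energy, less delocalized dipole should still react over a lower barrier than a well-stabilized one. For the overall energy, the forecaster reasoned that two strong sigma bonds would replace two pi bonds. The two adjacent nitrogen-nitrogen bonds of the product were expected to be weak, yet the forecaster concluded that the reaction would be exothermic.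

What follows is electronic energy at ωB97M-V/def2-TZVP on geometries from B3LYP-D3(BJ)/def2-SVP in the gas phase wherever nothing else is named, with each barrier counted from the separated molecules. The addition has a barrier in electronic energy above the separated molecules at ωB97M-V/def2-TZVP//B3LYP-D3(BJ)/def2-SVP in the gas phase that comes to 13.5 kcal/mol. On the climb: the blind forecast of 19.0 kcal/mol for the barrier in electronic energy above the separated molecules at ωB97M-V/def2-TZVP//B3LYP-D3(BJ)/def2-SVP in the gas phase came out 5.5 kcal/mol too high. The path from the two reactants to `CC(=O)N1C(C)=C(C)N(C)N1C` ends with a reaction energy in electronic energy between the separate, relaxed molecules of the two sides at ωB97M-V/def2-TZVP//B3LYP-D3(BJ)/def2-SVP in the gas phase that comes to -64.1 kcal/mol. The blind forecast of -45.0 kcal/mol for the reaction energy in electronic energy between the separate, relaxed molecules of the two sides at ωB97M-V/def2-TZVP//B3LYP-D3(BJ)/def2-SVP in the gas phase came out 19.1 kcal/mol too high.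

The next question is what happens when the geometries stay and the level changes, and here the barrier in electronic energy above the separated molecules in the gas phase, always with the saddle point and the minima on both sides as optimised at B3LYP-D3(BJ)/def2-SVP, comes to 7.2 kcal/mol at B3LYP-D3(BJ)/def2-SVP, 6.9 kcal/mol at B3LYP-D3(BJ)/6-31G(d), 9.7 kcal/mol at M06-2X/6-31G(d), 10.6 kcal/mol at ωB97X-D/def2-SVP and 13.5 kcal/mol at ωB97M-V/def2-TZVP. Each of these levels can also be set against the level of the geometries. The same functional with another basis set comes next: set against B3LYP-D3(BJ)/def2-SVP, B3LYP-D3(BJ)/6-31G(d)//B3LYP-D3(BJ)/def2-SVP moves the barrier, counted from the separated molecules, by 0.4 kcal/mol, which counts as about the same, both in electronic energy in the gas phase. Among the other functionals, set against B3LYP-D3(BJ)/def2-SVP, M06-2X/6-31G(d)//B3LYP-D3(BJ)/def2-SVP raises the barrier, counted from the separated molecules, by 2.4 kcal/mol, both in electronic energy in the gas phase. Likewise, set against B3LYP-D3(BJ)/def2-SVP, ωB97X-D/def2-SVP//B3LYP-D3(BJ)/def2-SVP raises the barrier, counted from the separated molecules, by 3.3 kcal/mol, both in electronic energy in the gas phase.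

The last variable is the medium, with two continuum models for each of two solvents. For the first solvent, going from the gas phase to a conductor-like polarizable continuum model of acetonitrile at B3LYP-D3(BJ)/def2-SVP, in electronic energy, raises the barrier, counted from the separated molecules, by 4.0 kcal/mol, and going from the gas phase to the SMD (solvation model based on density) continuum model of acetonitrile at B3LYP-D3(BJ)/def2-SVP, in electronic energy, raises the barrier, counted from the separated molecules, by 3.9 kcal/mol. For the second, going from the gas phase to a conductor-like polarizable continuum model of toluene at B3LYP-D3(BJ)/def2-SVP, in electronic energy, raises the barrier, counted from the separated molecules, by 2.4 kcal/mol, and going from the gas phase to the SMD (solvation model based on density) continuum model of toluene at B3LYP-D3(BJ)/def2-SVP, in electronic energy, raises the barrier, counted from the separated molecules, by 1.7 kcal/mol.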